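Question: in which of its two orientations does the diazo compound `CCC(C)=[N+]=[N-]` add to the alkyne `C#CCC1OCCO1`, and what do the calculated transition states and barriers of the two orientations look like?

Start with the drawn structures. In `CC[C:3](C)=[N+:1]=[N-:4]` the terminal carbon C3 carries an ethyl and a methyl group and no hydrogen; it is double-bonded to N1, which bears the formal positive charge, and N4 at the far end bears the formal negative charge. In `C1COC(C[C:6]#[CH:7])O1` the triple bond joins C7, which bears a hydrogen, to C6, which bears a methylene group linked to a cyclic acetal. The two ends of each partner differ, and this creates the fork.

Two bonds form on each path. The substituted carbon at nitrogen path is `CC[C:3](C)=[N+:1]=[N-:4].C1COC(C[C:6]#[CH:7])O1>>CC[C@:3]1(C)[N:1]=[N:4][C:6](CC2OCCO2)=[CH:7]1`: C3-C7 and N4-C6 form. In its product `CC[C@@:3]1(C)[CH:7]=[C:6](CC2OCCO2)[N:4]=[N:1]1` the acetal-bearing methylene stands on C6, bound to N4, and the hydrogen-bearing C7 is bound to C3. The substituted carbon at carbon path is `CC[C:3](C)=[N+:1]=[N-:4].C1COC(C[C:6]#[CH:7])O1>>CC[C@@:3]1(C)[N:1]=[N:4][CH:7]=[C:6]1CC1OCCO1`: C3-C6 and N4-C7 form. In its product `CC[C@@:3]1(C)[N:1]=[N:4][CH:7]=[C:6]1CC1OCCO1` the acetal-bearing methylene stands on C6, bound to C3, and the hydrogen-bearing C7 is bound to N4. On both paths C3-N1 drops to a single bond and C6-C7 drops to a double bond. Both products hold a five-membered ring, with C3 as a quaternary ring carbon.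

The forecaster reasoned that the alkyl groups on C3 would make this dipole electron-rich, with its own occupied orbital dominating its reactivity. It reasoned that this orbital would have its largest coefficient on C3. It also thought that the accepting orbital of the alkyne would have its larger coefficient on C7. Matching the large coefficients would pair C3 with C7 and N4 with C6. The forecaster argued that forcing two substituted centres together in C3-C6 would cost energy in the transition state. The forecaster thought that the acetal-bearing methylene would do little to reverse the orbital preference. The forecaster expected that the path forming C3-C7 and N4-C6 would have the lower barrier by a clear margin.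

For the energies that now enter, unless the sentence names something else, read every energy as electronic energy at ωB97M-V/def2-TZVP on geometries from B3LYP-D3(BJ)/def2-SVP in the gas phase and every barrier as measured from the separated molecules. The blind forecast that the substituted carbon at nitrogen path would have the lower barrier does not hold: the barrier in electronic energy above the separated molecules at ωB97M-V/def2-TZVP//B3LYP-D3(BJ)/def2-SVP in the gas phase on the substituted carbon at nitrogen path, 11.6 kcal/mol, and that on the substituted carbon at carbon path, 11.9 kcal/mol, are about the same.

How do the two saddle points compare in geometry? The reacting atoms form a ring of five atoms at each transition state. By bond order is meant the Wiberg bond order in the IAO basis, at B3LYP-D3(BJ)/def2-SVP.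

One saddle point shows lengths of 2.23 Å for C3-C7 and 2.37 Å for N4-C6 at the transition state of the substituted carbon at nitrogen path. For the new bonds there, C3-C7 stands at 29% of its change in bond order, and N4-C6 stands at 21% of its change in bond order.

The rival saddle point shows lengths of 2.31 Å for C3-C6 and 2.29 Å for N4-C7 at the transition state of the substituted carbon at carbon path. Its new bonds stand as follows: C3-C6 stands at 27% of its change in bond order, and N4-C7 stands at 23% of its change in bond order.

The transition state is early in both paths.

What separates the two barriers? The barrier in electronic energy above the separated molecules at ωB97M-V/def2-TZVP//B3LYP-D3(BJ)/def2-SVP in the gas phase of the substituted carbon at carbon path and that of the substituted carbon at nitrogen path lie 0.3 kcal/mol apart, which counts as about the same. The substituted carbon at nitrogen path and the substituted carbon at carbon path lie too close to name a winner.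

A second pair of barriers stands beside this one: the barrier in electronic energy above the separated molecules at B3LYP-D3(BJ)/def2-SVP in the gas phase on the substituted carbon at nitrogen path, 7.9 kcal/mol, and that on the substituted carbon at carbon path, 8.3 kcal/mol, are about the same.

The remaining question concerns the two ring products themselves. The reaction energy in electronic energy between the separate, relaxed molecules of the two sides at ωB97M-V/def2-TZVP//B3LYP-D3(BJ)/def2-SVP in the gas phase on the substituted carbon at carbon path, -61.4 kcal/mol, is lower than that on the substituted carbon at nitrogen path, -60.2 kcal/mol.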